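Which bonds have to be made and broken, and between which labelled atoms, in `C/[C:2](C1OCCO1)=[S+:3]\[O-:1].CC(=O)[C:8]#[CH:5]>>CC(=O)[C:8]1=[CH:5][O:1][S:3][C@@:2]1(C)C1OCCO1`?

As drawn, from left to right, this step is a 1,3-dipolar cycloaddition of a sulfine (a thiocarbonyl oxide) to an alkyne.

Two bonds have to be made: C2-C8 and O1-C5. No bond breaks. C2-S3 drops to a single bond, and C8-C5 drops to a double bond. S3 and O1 are joined by a single line on both sides of the arrow.

The sulfine is `C/[C:2](=[S+:3]\[O-:1])C1OCCO1`. Its reacting part is the chain C2, S3, O1. C2 bears a methyl group and a five-membered ring of three carbons and two oxygens, a cyclic acetal, attached through the carbon that lies between the two ring oxygens. C2 is also doubly bonded to S3. S3 carries a formal positive charge and O1, at the end of the chain, a formal negative charge.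

The alkyne is `[CH:5]#[C:8]C(C)=O`. Its triple bond joins C8 and C5. C5 is the terminal carbon and bears one hydrogen. C8 bears an acetyl group, whose carbonyl carbon is bonded directly to C8 and also carries a methyl group.

The two ends of the sulfine chain pair with the two ends of the triple bond as drawn: C2 bonds to C8, the carbon with the acetyl group, and O1 bonds to C5, the carbon with the hydrogen.

The product is `CC(=O)[C:8]1=[CH:5][O:1][S:3][C@@:2]1(C)C1OCCO1`. Its new five-membered ring runs through C2, S3, O1, C5 and C8. C2 now bears four different groups and is drawn with one configuration, and S3 and O1 carry no formal charge.

Both barriers count from the separated molecules, at B3LYP-D3(BJ)/def2-SVP in the gas phase, with geometries and harmonic frequencies of that level; in this class two molecules meet at the saddle point.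

Added here is the change in zero-point energy, the energy that a molecule's vibrations keep even at absolute zero.

The barrier goes from 4.8 kcal/mol in electronic energy to 6.2 kcal/mol with zero-point energy: by +1.4 kcal/mol.

615 reactions counted for the class: a median correction of +1.0 kcal/mol, four in five between +0.7 kcal/mol and +1.3 kcal/mol.

What to try on a further reaction of the class: add 1.0 kcal/mol, allow a margin of 0.3 kcal/mol; at least four cases in five stayed inside that.

Here: 4.8 kcal/mol plus 1.0 kcal/mol makes 5.8 kcal/mol, against 6.2 kcal/mol computed: 0.4 kcal/mol apart, outside the margin.

How often such an estimate holds was counted on some computed cases of the class; for further cases it may hold less often.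

The def2-SVP basis is too small for the bonds of oxidised sulfur. This step's electronic barrier is better taken from ωB97M-V/def2-TZVP, which on the same geometries gives 17.6 kcal/mol.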